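`C[C:2](=O)[CH:7]1[N:6]=[C:3]1C`

An acetyl group sits on C7 and a methyl group sits on C3 in the reaction `C[C:2](=O)[CH:7]1[N:6]=[C:3]1C>>C[C:2](=O)[C:3]1(C)[N:6]=[CH:7]1`. A carbon-carbon bond forms, a carbon-carbon bond breaks, a carbon-nitrogen single bond becomes a double bond and a carbon-nitrogen double bond becomes a single bond: this pattern the step shares with the other members of its class, steps that start from one molecule, all from two public data sets, all recomputed at one level. The sorting looks at the changing bonds and at which of them share an atom, at nothing beyond in the molecule; the members hold up to 10 non-hydrogen atoms.

What is the starting molecule? It is a three-membered ring of two carbons and one nitrogen, with one double bond inside the ring. N6 is joined to C3 by that double bond and to C7 by a single bond, and it bears no substituent. C7 carries one hydrogen besides the acetyl group. C3 carries no hydrogen.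

Which atom of the acetyl group is attached to the ring? That atom is its carbonyl carbon, C2, which also bears a methyl group and the carbonyl oxygen.

Which bonds change? C2-C3 forms and C7-C2 breaks, which places the acetyl group on the neighbouring ring carbon. Inside the ring, C7-N6 rises to a double bond and C3-N6 drops to a single bond.

What is new in the product? C3 now bears the methyl group and the acetyl group side by side as a saturated ring carbon, and C7, with its one hydrogen, is the doubly bonded ring carbon.

The two barriers told here count from the minimum at the reactant end of the path; in this class one molecule passes through the saddle point; all at B3LYP-D3(BJ)/def2-SVP in the gas phase, the geometries and harmonic frequencies too. Zero-point energy is what a molecule's vibrations keep at absolute zero; a barrier takes in its change from starting point to saddle point. In electronic energy the barrier is 70.8 kcal/mol, with zero-point energy 68.0 kcal/mol: this step's correction comes to -2.8 kcal/mol. Counted over 139 of the class's steps, the correction has a median of -2.6 kcal/mol; the middle four fifths reach from -3.7 kcal/mol to -1.7 kcal/mol; the step told here lies inside that range. With 2.6 kcal/mol taken off, the electronic barrier met the barrier with zero-point energy within 1.1 kcal/mol in at least four of five counted steps; the same serves for a further step of the class. 70.8 kcal/mol less 2.6 kcal/mol leaves 68.2 kcal/mol; computed: 68.0 kcal/mol; the gap, 0.2 kcal/mol, lies inside the margin.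

How often such an estimate holds was counted on some computed cases of the class; for further cases it may hold less often.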